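`O=[c:6]1[o:5][c:8](-c2ccc(C(F)(F)F)s2)[n:9][s:1]1`

Start with the ring as drawn. It has five atoms: S1, C6, O5, C8 and N9. C6 sits between S1 and O5 and carries a carbonyl oxygen outside the ring. C8 sits between O5 and N9 and carries a thiophene ring, and that thiophene bears a trifluoromethyl group on the other carbon next to its sulfur. N9 is joined to S1, which closes the ring. The step as drawn is `O=[c:6]1[o:5][c:8](-c2ccc(C(F)(F)F)s2)[n:9][s:1]1>>O=[C:6]=[O:5].FC(F)(F)c1ccc([C:8]#[N+:9][S-:1])s1`. As drawn, from left to right, this step is a loss of carbon dioxide from a 1,3,4-oxathiazol-2-one to a nitrile sulfide.

Two ring bonds break in the drawing, C8-O5 and S1-C6. From the structures alone one would expect a single transition state and no intermediate on the way. The forecaster reasoned that breaking one bond alone would leave a ring-opened species with no good place for its charge or spin. The forecaster judged S1-C6 the weaker of the two bonds and expected it to stretch first; C8-O5 should release only then. The forecaster reasoned that sulfur could carry the negative charge at the new end of the chain. The forecaster pictured the nitrogen lone pair as what would push C8-O5 off. The forecaster reasoned that the step would need strong heating and guessed a barrier from that. The forecaster assumed that the products would lie close to the reactant in energy, so the transition state should sit roughly midway.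

Now for the calculation. Barriers are counted from the minimum at the reactant end of the path; unless something else is named they are given in electronic energy, in the gas phase, at B3LYP-D3(BJ)/def2-SVP. For the bonds, charges are IAO charges and bond orders are Wiberg bond orders in the IAO basis. The two bonds to watch are C8-O5 and S1-C6. In the calculation, at 1% of the stretch of the path in which the bonds change the electronic energy at B3LYP-D3(BJ)/def2-SVP in the gas phase is 5.9 kcal/mol above the minimum at the reactant end of the path, with C8-O5 at 1.44 Å (bond order 0.97), S1-C6 at 1.85 Å (0.97).

The blind forecast that the path would run in one stage holds: the path has a single stage. Where does the transition state lie? The transition state lies at 50% of the stretch of the path in which the bonds change. The blind forecast that the transition state would be central does not hold: the two breaking bonds have made 62% of their change in bond order at the transition state, on average: by that measure (under 40% early, over 60% late) it is late; where it lies on the way, in per cent of the stretch, is another measure.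

What do C8-O5 and S1-C6 look like at that point? At 50% of the stretch of the path in which the bonds change the electronic energy at B3LYP-D3(BJ)/def2-SVP in the gas phase is 35.0 kcal/mol above the minimum at the reactant end of the path, with C8-O5 at 2.02 Å (bond order 0.28), S1-C6 at 2.23 Å (0.50). The top of the climb comes out with a barrier of 43.7 kcal/mol in electronic energy above the minimum at the reactant end of the path at ωB97M-V/def2-TZVP//B3LYP-D3(BJ)/def2-SVP in the gas phase. The path itself carries a barrier of 35.0 kcal/mol in electronic energy above the minimum at the reactant end of the path at B3LYP-D3(BJ)/def2-SVP in the gas phase. The blind forecast of 31.0 kcal/mol for the barrier in electronic energy above the minimum at the reactant end of the path at B3LYP-D3(BJ)/def2-SVP in the gas phase lies 4.0 kcal/mol under the calculated value.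

Do the two breaking bonds change together or one after the other? C8-O5 is half changed at 34% of the stretch of the path in which the bonds change, and S1-C6 is half changed at 49% of that stretch. At the saddle point, C8-O5 is further along than S1-C6 at the transition state. The sequence: the blind forecast that S1-C6 would change before C8-O5 along the path has the numbers leaning against it: they put C8-O5 ahead, though not by enough on every measure for a firm call.

Now C8-O5 and S1-C6 once more. At 99% of the stretch of the path in which the bonds change the electronic energy at B3LYP-D3(BJ)/def2-SVP in the gas phase is 20.0 kcal/mol above the minimum at the reactant end of the path, with C8-O5 at 2.44 Å (bond order 0.02), S1-C6 at 2.72 Å (0.10). The point at 99% of that stretch is not the path's end: its energy stands 12.0 kcal/mol above the minimum at the product end of the path. The step as a whole carries an 8.0 kcal/mol reaction energy in electronic energy between the minima at the two ends of the path at B3LYP-D3(BJ)/def2-SVP in the gas phase. At this level the products lie higher, relative to the reactant, than the forecaster assumed. B3LYP-D3(BJ)/def2-SVP puts this step's reaction energy too low: on the same geometries ωB97M-V/def2-TZVP gives +18.6 kcal/mol.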